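An ester group sits on the diazo carbon, and methyl groups sit on both atoms of the imine double bond, as the drawing shows: `COC(=O)[CH:5]=[N+:6]=[N-:4].C/[CH:1]=[N:2]/C>>COC(=O)[C@H:5]1[N:6]=[N:4][N:2](C)[C@H:1]1C`. As drawn, from left to right, this step is a 1,3-dipolar cycloaddition of a diazo compound to an imine.

The diazo compound is methyl diazoacetate, and its reacting chain of three atoms runs C5, N6, N4. C5 carries the methyl ester group through the ester's carbonyl carbon, and it also carries one hydrogen. N6, in the middle of the chain, bears a formal positive charge. N4, at the end of the chain, bears a formal negative charge. Neither nitrogen carries any other group. The imine partner is a neutral molecule with a double bond between C1 and N2. C1 carries a methyl group and one hydrogen, and N2 carries a methyl group.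

Two bonds form. C5-C1 joins the diazo carbon to the imine carbon, and N4-N2 joins the end nitrogen of the diazo group to the imine nitrogen. C1-N2 drops to a single bond, and C5-N6 drops to a single bond. N6 and N4 are drawn with a double bond between them on both sides of the arrow. The formal charges of the diazo group are gone from the product. What is new in the product is a neutral five-membered ring of two carbons and three nitrogens. C5 now bears the ester group, one hydrogen and two ring bonds, C1 bears its methyl group, one hydrogen and two ring bonds, and N2 is a ring nitrogen with three single bonds. C5 and C1 are drawn as stereocentres.

Counted from the separated molecules: electronic energies, gas phase, geometries from B3LYP-D3(BJ)/def2-SVP throughout. At B3LYP-D3(BJ)/def2-SVP this step's barrier is 20.7 kcal/mol, at B3LYP-D3(BJ)/def2-TZVP 24.2 kcal/mol: a move by +3.5 kcal/mol. Its class, 54 steps computed alike, has a median of +3.3 kcal/mol for that change, with eight of ten from +2.3 kcal/mol to +4.9 kcal/mol: this step lies inside that span. A next step of this class computed alike: its barrier at B3LYP-D3(BJ)/def2-SVP plus the class's median, give or take 1.6 kcal/mol, is what to expect at B3LYP-D3(BJ)/def2-TZVP: it held in eight of ten or more of these steps. For this step too the sum came within the allowance: 24.0 kcal/mol, 0.2 kcal/mol from its barrier at B3LYP-D3(BJ)/def2-TZVP; without the median added the miss is 3.5 kcal/mol; this step is itself among the 54 steps counted.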